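I start with what the forecaster could see. It had the two drawn structures, the list of bonds that change, and the level and medium. It had no energy, no length and no bond order from any calculation.

I look at the same drawing. The reactant is `C[C:7]([O:3][C@@H:1](C1OCCO1)[CH:2]=[CH2:5])=[CH2:8]`. O3 links C7 and C1. C7 carries a methyl group and a double bond to C8. C1 carries the dioxolanyl ring, a ring of five atoms as drawn, and the vinyl group made of C2 and C5. The product is `C[C:7](=[O:3])[CH2:8][CH2:5]/[CH:2]=[CH:1]\C1OCCO1`. I go through the changes one at a time. C8-C5 forms. O3-C1 breaks. C7-O3 rises to a double bond. C1-C2 rises to a double bond. C8-C7 drops to a single bond. C2-C5 drops to a single bond. I count the reacting atoms: C7, O3, C1, C2, C5, C8. They form a ring of six atoms at the transition state, and its shape is a chair.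

Now the forecast, kept short. The forecaster reasoned that the six atoms would shift their bonds in one cyclic move. It reasoned that the new carbonyl group would supply the driving force. The forecaster thought that the cis alkene in the product would require the dioxolanyl group to sit pseudoaxial in the chair. It expected this placement to push the barrier up somewhat against an unsubstituted case. The forecaster judged that the methyl group on C7 would do nothing much to the electronics. It reasoned that the acetal carbon next to C1 would give the cleavage no strong help. The breaking bond was expected to be clearly stretched at the saddle point. The forming bond was expected to be still long there, since the forecaster thought that carbon-carbon bonds would form later than the oxygen bond lengthens. The forecaster pictured the bond orders as evenly exchanged, so it expected a central transition state.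

I turn to the geometry. I take the forming bond. The optimised saddle point has C8-C5 at 2.32 Å at the transition state. On this distance, the forecast of 2.25 Å for C8-C5 was 0.07 Å too short, which counts as a hit. For scale, the finished bond is C8-C5 at 1.55 Å at the product end of the path.

Then the breaking bond. It starts as O3-C1 at 1.44 Å at the reactant end of the path. The saddle point shows O3-C1 at 1.89 Å at the transition state. The forecast of 1.95 Å for O3-C1 was 0.06 Å too long, which counts as a hit.

Lengths are one thing. How far have the bonds come electronically? A definition is needed: by bond order is meant the Wiberg bond order in the IAO basis, by charge the IAO charge. In the computed structure C8-C5 has made 32% of its change in bond order at the transition state, and O3-C1 has made 51% of its change in bond order. The other four bonds of the ring sit between their drawn orders. I find C7-O3 with a bond order of 1.34 and C1-C2 with a bond order of 1.33. I also find C8-C7 with a bond order of 1.49 and C2-C5 with a bond order of 1.55. Averaging comes next: the two forming and breaking bonds have made 42% of their change in bond order on average. As to where the saddle point lies along the way, the blind forecast that the transition state would be central holds: the transition state is central. One more fact about the route: the path has a single stage.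

I check the charge on the oxygen. The calculation has a charge of -0.38 e on O3 at the reactant end of the path and a charge of -0.44 e on O3 at the transition state.

Now I need energies, and a convention for them: the level is B3LYP-D3(BJ)/def2-SVP in the gas phase and the energies are given in free energy (low modes after Grimme, 1 atm), unless something else is named; a barrier is counted from the reactant at its lowest located minimum. I ask what the whole step is worth. The answer is a reaction energy in free energy (low modes after Grimme, 1 atm) between the separate, relaxed molecules of the two sides at B3LYP-D3(BJ)/def2-SVP in the gas phase that comes to -18.6 kcal/mol. Does a medium matter for the climb? For the polar one, going from the gas phase to the SMD (solvation model based on density) continuum model of acetonitrile at B3LYP-D3(BJ)/def2-SVP, in electronic energy, moves the barrier, counted from the reactant at its lowest located minimum, by 0.5 kcal/mol, which counts as about the same. For the other, going from the gas phase to the SMD (solvation model based on density) continuum model of toluene at B3LYP-D3(BJ)/def2-SVP, in electronic energy, moves the barrier, counted from the reactant at its lowest located minimum, by 0.6 kcal/mol, which counts as about the same.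

The climb itself remains. The calculation gives a barrier in free energy (low modes after Grimme, 1 atm) above the reactant at its lowest located minimum at B3LYP-D3(BJ)/def2-SVP in the gas phase that comes to 27.2 kcal/mol. For this height, the blind forecast of 28.0 kcal/mol for the barrier in free energy (low modes after Grimme, 1 atm) above the reactant at its lowest located minimum at B3LYP-D3(BJ)/def2-SVP in the gas phase was 0.8 kcal/mol too high, which counts as a hit.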